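`CC(C)[C@H:6]1[CH:7]=[N:9][CH2:8]1>>CC(C)/[CH:6]=[CH:7]/[N:9]=[CH2:8]`

`C1CC([C@@H:6]2[CH:7]=[N:9][CH2:8]2)C1>>C1CC(/[CH:6]=[CH:7]/[N:9]=[CH2:8])C1`

Each of the two reactions drawn here, read from left to right, is a four-electron ring opening of a 1-azetine.

What stays the same in the isopropyl member and the cyclobutyl member is the four-membered ring of C6, C7, N9 and C8, with a double bond between C7 and N9, a methylene at C8, and C6 joined to both C7 and C8. In both reactions the ring opens at one bond: C6-C8 breaks, and no new bond forms between any two atoms. As drawn, C6-C7 rises to a double bond, N9-C8 rises to a double bond, and C7-N9 drops to a single bond. The one group that is changed sits on C6, an atom that loses a bond in this step: an isopropyl group in the isopropyl member, a cyclobutyl group in the cyclobutyl member, each attached through a carbon bearing one hydrogen. The cyclobutyl ring stays closed as drawn. The products are open-chain azadienes, with a methylene end at C8 and the changed group on C6, drawn trans across C6-C7.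

All barriers here are electronic energies in the gas phase; gaps of 1.0 kcal/mol or less are left uncalled; the zero of both barriers is the reactant at its lowest located minimum; the energies at both levels rest on the geometries optimised at B3LYP-D3(BJ)/def2-SVP. The isopropyl member comes to a barrier of 32.8 kcal/mol at B3LYP/def2-SVP, the cyclobutyl member to one of 31.6 kcal/mol; the cyclobutyl member's is the lower by 1.2 kcal/mol. The barriers at B3LYP-D3(BJ)/def2-SVP are 33.2 kcal/mol for the isopropyl member and 32.4 kcal/mol for the cyclobutyl member; the gap, 0.8 kcal/mol, is too close to call. The change from B3LYP/def2-SVP to B3LYP-D3(BJ)/def2-SVP moves the isopropyl member's barrier by +0.4 kcal/mol and the cyclobutyl member's by +0.8 kcal/mol; the gap, the cyclobutyl member's barrier less the isopropyl member's, goes from -1.2 kcal/mol to -0.8 kcal/mol: a move of 0.4 kcal/mol. Across 399 counted pairs of 336 reactions in this class, a gap moves by 0.2 kcal/mol in the median where a barrier moves by 0.3 kcal/mol (sizes alone), and by 0.8 kcal/mol or less in eight pairs of ten; counted over the 266 pairs whose gap is called at B3LYP/def2-SVP: the same order at B3LYP-D3(BJ)/def2-SVP in 254, the other order in none, too close to call in 12; this pair is among those counted. As for a further pair of this class, the gap at B3LYP-D3(BJ)/def2-SVP is estimated as the gap at B3LYP/def2-SVP, plus or minus 0.8 kcal/mol in eight cases of ten; a barrier by itself moves by 0.3 kcal/mol in the median, more than a gap (0.2 kcal/mol) but less than twice as far; none of these numbers says how accurate either level is. The gap of this pair moves by 0.4 kcal/mol, which lies within the 0.8 kcal/mol that covers eight cases of ten; and the order that is called at B3LYP/def2-SVP cannot be called at B3LYP-D3(BJ)/def2-SVP.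

How often such an estimate holds was counted on some computed cases of the class; for further cases it may hold less often.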